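The forecaster could see the structures, the bonds that change, the level and the medium, and it could see no number of the calculation. The drawn step is `[NH:1]=[NH:9].C/[N:7]=[CH:5]/c1ccccc1Cl>>C[NH:7][CH2:5]c1ccccc1Cl.[N:1]#[N:9]`. The step drawn here, read from left to right, is a transfer of two hydrogens from cis-diimide to an imine. Partner A is `[NH:1]=[NH:9]`, which bears N1, H9, H1 and N9, and partner B is `C/[N:7]=[CH:5]/c1ccccc1Cl`, which bears C5 and N7.

Reading the drawing, H1 sits on N1 and H9 on N9, and N1 and N9 are joined by a double bond. In partner B, C5 and N7 share a double bond, N7 carries a methyl group, and C5 carries a benzene ring with a chlorine next to the point of attachment. H1-C5 and H9-N7 form, H1-N1 and N9-H9 break, and the right side of the arrow shows dinitrogen.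

The forecaster pictured N7 as a basic nitrogen with a partial negative charge and C5 as a carbon with a partial positive charge. H9 should then go over to N7 like a proton, and H1 should arrive at C5 more like a hydride. The forecaster reasoned that this polarity should bring the barrier from the complex below that of an alkene. The forecaster argued that the barrier should depend on how far the two nitrogen-hydrogen bonds must stretch before the new bonds begin to pay back. The forecaster expected H9-N7 and N9-H9 to be nearly matched in length at the transition state. The H1 side should lag behind the H9 side. The forecaster concluded that the transition state would be central.

Now the energy of the step. The level is ωB97M-V/def2-TZVP//B3LYP-D3(BJ)/def2-SVP in the gas phase and the energies are given in electronic energy, unless something else is named; a barrier is counted from the complex of the two partners. Across the whole step the calculation gives a -68.6 kcal/mol reaction energy in electronic energy between the minima at the two ends of the path at ωB97M-V/def2-TZVP//B3LYP-D3(BJ)/def2-SVP in the gas phase. The climb comes out as an 8.2 kcal/mol barrier in electronic energy above the complex of the two partners at ωB97M-V/def2-TZVP//B3LYP-D3(BJ)/def2-SVP in the gas phase. The blind forecast of 20.0 kcal/mol for the barrier in electronic energy above the complex of the two partners at ωB97M-V/def2-TZVP//B3LYP-D3(BJ)/def2-SVP in the gas phase lies 11.8 kcal/mol over the calculated value.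

What does that climb cost each partner? The electronic distortion energy of partner A at B3LYP-D3(BJ)/def2-SVP in the gas phase, 10.6 kcal/mol, is larger than that of partner B, 4.2 kcal/mol. Set against these costs stands an electronic interaction energy of -22.7 kcal/mol between the two distorted partners at the transition state at B3LYP-D3(BJ)/def2-SVP in the gas phase. The saddle point carries a single imaginary frequency of 824i cm-1, and the path has a single stage.

Next come the two bonds to H9. At N7 the optimised structure shows H9-N7 at 1.41 Å at the transition state, with the path ending at H9-N7 at 1.02 Å at the product end of the path. The blind forecast of 1.30 Å for H9-N7 at the transition state is 0.11 Å shorter than the calculated value. At N9 the path starts from N9-H9 at 1.06 Å at the reactant end of the path, and the saddle point has N9-H9 at 1.19 Å at the transition state. The forecast of 1.28 Å for N9-H9 is 0.09 Å longer than the calculated value and counts as a hit.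

On the H1 side, the path has H1-N1 at 1.06 Å at the reactant end of the path and then H1-N1 at 1.14 Å at the transition state. At C5 the saddle point shows H1-C5 at 1.71 Å, and the path closes with H1-C5 at 1.11 Å at the product end of the path.

Next, how much bonding remains in each link. The bond orders are of Wiberg's kind, in the IAO basis and the charges are IAO charges, at B3LYP-D3(BJ)/def2-SVP. The bond order of H1-C5 at the transition state, 0.18, is smaller than that of H9-N7, 0.32, and the bond order of H1-N1 at the transition state, 0.71, is larger than that of N9-H9, 0.59. Between the two nitrogens and along the imine link the saddle point has a bond order of 2.20 for N1-N9 at the transition state and a bond order of 1.51 for C5-N7. Between the partners, partner A has given up 0.11 e of charge at the transition state, and partner B has taken up 0.11 e of charge at the transition state.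

How far has each bond come on the way across? On the H1 side, H1-N1 stands at 18% of its change in bond order at the transition state, and H1-C5 stands at 17% of its change in bond order. H1-N1 and H1-C5 are about equally far along at the transition state. On the H9 side, N9-H9 stands at 29% of its change in bond order at the transition state, and H9-N7 stands at 28% of its change in bond order. N9-H9 and H9-N7 are about equally far along at the transition state. On average the four forming and breaking bonds stand at 23% of their change in bond order at the transition state. The blind forecast that the transition state would be central does not hold: this is an early transition state.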